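Start with what you can read off the drawing, the groups on and next to the reacting atoms: `CS[C:8]([O:3][CH2:4][C:9](Br)=[CH2:1])=[S:5]>>CS[C:8](=[O:3])[S:5][CH2:1][C:9](Br)=[CH2:4]`. The step drawn here, read from left to right, is a [3,3] rearrangement of an O-allylic thiono compound to the S-allylic thiolo compound, drawn as one step. What does C8 carry in the reactant? You find a methylthio group, a double bond to S5 and a single bond to O3. O3 links C8 to the methylene carbon C4, and C4 stands next to C9, which bears the bromine and a double bond to the methylene end C1. Which bonds change? S5-C1 forms and O3-C4 breaks. C8-O3 rises to a double bond, and S5-C8 drops to a single bond. C4-C9 rises to a double bond, and C9-C1 drops to a single bond. What do you have in the product? C8 is a carbonyl carbon bonded to two sulfurs, S5 and the sulfur of the methylthio group. S5 holds the methylene carbon C1, and the bromine-bearing C9 carries the methylene end C4. A solvent model enters by single points alone, on the geometries optimised in the gas phase; a barrier is counted from the reactant at its lowest located minimum; every barrier here is an electronic energy at B3LYP-D3(BJ)/def2-SVP. The barrier of this step is 26.7 kcal/mol in the gas phase, 25.1 kcal/mol in a conductor-like polarizable continuum model of acetonitrile; the shift with the change of medium is -1.6 kcal/mol. Looking at all 367 counted steps of this class, this change of medium moves the barrier by -1.6 kcal/mol in the median; -2.5 kcal/mol to -0.5 kcal/mol covers eight of ten steps; this step is one of the counted; it lies within that span. If a further step of this class is in question, the barrier in the conductor-like model of acetonitrile is estimated as the one in the gas phase less 1.6 kcal/mol, the margin being 1.1 kcal/mol, the span's greatest distance from the median; the margin speaks of the shift alone and leaves open whether the continuum model is right; with 1.1 kcal/mol of margin on 1.6 kcal/mol, eight cases of ten share the sign of the shift, while its size runs from -2.5 kcal/mol to -0.5 kcal/mol. Put to this step, the rule gives 26.7 kcal/mol less 1.6 kcal/mol, or 25.1 kcal/mol: to the tenth the barrier computed in the conductor-like model of acetonitrile; had nothing been taken off, 1.6 kcal/mol would lie between the two.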